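`C[C@H:6]1[C:5](=[O:8])[CH2:4][CH:9]=[C:3]1c1ccc(Cl)cc1`

Bonds C6-C5 and C4-C5 are the two that have to break in `C[C@H:6]1[C:5](=[O:8])[CH2:4][CH:9]=[C:3]1c1ccc(Cl)cc1>>C/[CH:6]=[C:3](\c1ccc(Cl)cc1)[CH:9]=[CH2:4].[C-:5]#[O+:8]`. As drawn, from left to right, this step is a cheletropic loss of carbon monoxide from a cyclic ketone to a diene. The reactant `C[C@H:6]1[C:5](=[O:8])[CH2:4][CH:9]=[C:3]1c1ccc(Cl)cc1` is a five-membered ring of carbon atoms, running C6, C5, C4, C9, C3 and back to C6. C5 is the carbonyl carbon, double-bonded to O8, and it is the one ring atom that leaves. Its two ring neighbours are C6 and C4. C6 is a stereocentre carrying a methyl group and one hydrogen, and it is also bonded to C3. C4 is a plain methylene carbon with two hydrogens, bonded to C9. The ring's one carbon-carbon double bond is C3-C9: C9 carries one hydrogen, and C3 carries the para-chlorophenyl group. The methyl group and the aryl ring therefore stand on neighbouring ring atoms, C6 and C3. C5 departs with O8 as carbon monoxide, `[C-:5]#[O+:8]`, drawn with a triple bond between C5 and O8, a formal negative charge on C5 and a formal positive charge on O8. The diene `[CH2:4]=[CH:9]/[C:3](=[CH:6]/C)c1ccc(Cl)cc1` is an open chain of four carbons. In it, C6-C3 rises to a double bond, C9-C4 rises to a double bond, and C3-C9 drops to a single bond. C6 now bears the methyl group and one hydrogen as an alkene carbon, and its stereocentre is gone. C4 is a methylene end, and C3 still bears the aryl ring. As drawn, the methyl group and the aryl ring lie on the same side of the C6-C3 double bond.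

Barriers from the reactant at its lowest located minimum, in electronic energy, in the gas phase, on geometries optimised at B3LYP-D3(BJ)/def2-SVP. This step's barrier is 54.7 kcal/mol at B3LYP/def2-SVP and 53.6 kcal/mol at B3LYP-D3(BJ)/def2-SVP: it moves by -1.1 kcal/mol. The class's own record, 378 steps computed alike: a median move of -1.1 kcal/mol, eight of ten from -1.8 kcal/mol to -0.6 kcal/mol: this step lies inside that span. What to allow for on a next step of this class computed alike: 0.7 kcal/mol around the barrier at B3LYP/def2-SVP with the class's median added, as in eight of ten or more of these steps. Held against this step: the sum, 53.6 kcal/mol, lies 0.0 kcal/mol from the barrier at B3LYP-D3(BJ)/def2-SVP, 53.6 kcal/mol: inside the allowance.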